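I put the drawing in front of me, the same one the forecaster saw: `C/[N:8]=[C:6](\C)[O:9][C:2](=O)c1ccncc1>>C[N:8]([C:6](C)=[O:9])[C:2](=O)c1ccncc1`. The step drawn here, read from left to right, is a Mumm rearrangement.

The forecaster thought of the short link between O9 and N8. It reasoned that C2 would have to cross from one atom to the other through a tight cyclic arrangement. It pictured C2 partly bonded to both atoms at the saddle point.

I check that against the drawing. On the left, C2 is bonded to O9. On the right, C2 is bonded to N8. O9 and N8 are both bonded to C6. So N8-C2 forms and O9-C2 breaks. C6-O9 rises to a double bond. C6-N8 drops to a single bond. C2 is a carbonyl carbon, and it carries the pyridine ring. Each of these facts comes straight from the drawing, and I can rely on them.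

Back to the forecaster's line of thought. The forecaster reasoned that the tight cycle should be the main cost of the step. It argued that the product, with two conjugated carbonyls, should lie below the reactant, but that the cost of the cycle would remain. The forecaster thought the pyridine ring should make C2 electrophilic enough to accept the nitrogen lone pair. It judged the barrier by setting the cost of the cycle against that help. The forecaster expected N8-C2 to be somewhat longer than O9-C2 at the saddle point. It reasoned that O9-C2 would start short and that the nitrogen attack would be only partly advanced. The forecaster concluded that the transition state should stand midway between reactant and product.

I stop the forecast there and open the calculation. I commit to a fixed route: the saddle point, the lengths, the bond orders, the charges, and the energies at the end.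

The saddle point carries a single imaginary frequency of 361i cm-1. I ask what moves in that mode. O9-C2 makes up 53% of the stretching of the two forming and breaking bonds in the imaginary mode, and N8-C2 makes up 47% of the stretching of the two forming and breaking bonds in the imaginary mode.

I take the breaking bond now. The reactant has O9-C2 at 1.39 Å at the reactant end of the path. The optimised structure of the saddle point has O9-C2 at 1.72 Å at the transition state. The forecast of 1.85 Å for O9-C2 is 0.13 Å longer than the calculated value and counts as a hit.

Now I take the forming bond. The same structure holds N8-C2 at 1.84 Å. The forecast of 1.95 Å for N8-C2 is 0.11 Å longer than the calculated value and counts as a hit. The product has N8-C2 at 1.41 Å at the product end of the path.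

Lengths are one view of the saddle point, and bond orders are another. Bond orders are Wiberg bond orders in the IAO basis and charges are IAO charges, at B3LYP-D3(BJ)/def2-SVP. The forming bond shows an N8-C2 bond order of 0.46 at the transition state, and the breaking bond shows an O9-C2 bond order of 0.52. Around C6 I read a C6-O9 bond order of 1.27 and a C6-N8 bond order of 1.56. I turn these into progress along the path. N8-C2 has covered 43% of the way to its product bond order, and O9-C2 has covered 45% of the way to its product bond order. On average the two forming and breaking bonds stand at 44% of their change in bond order. O9-C2 and N8-C2 are about equally far along at the transition state. The blind forecast that the transition state would be central holds: this is a central transition state.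

Charges come next, one atom at a time. For the nitrogen I set N8 with a charge of -0.32 e at the reactant end of the path beside N8 with a charge of -0.25 e at the transition state. For the oxygen I set O9 with a charge of -0.35 e at the reactant end of the path beside O9 with a charge of -0.43 e at the transition state. For the carbonyl carbon I set C2 with a charge of 0.53 e at the reactant end of the path beside C2 with a charge of 0.49 e at the transition state.

That leaves the energies. One convention comes before any of them: energies are given in electronic energy at ωB97M-V/def2-TZVP//B3LYP-D3(BJ)/def2-SVP in the gas phase, unless something else is named, and a barrier is counted from the minimum at the reactant end of the path. Across the two ends of the path the calculation gives a reaction energy in electronic energy between the minima at the two ends of the path at ωB97M-V/def2-TZVP//B3LYP-D3(BJ)/def2-SVP in the gas phase that comes to -15.4 kcal/mol.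

I try the continuum media next. Going from the gas phase to the SMD (solvation model based on density) continuum model of acetonitrile at B3LYP-D3(BJ)/def2-SVP, in electronic energy, lowers the barrier, counted from the reactant at its lowest located minimum, by 2.9 kcal/mol. Going from the gas phase to the SMD (solvation model based on density) continuum model of toluene at B3LYP-D3(BJ)/def2-SVP, in electronic energy, lowers the barrier, counted from the reactant at its lowest located minimum, by 2.2 kcal/mol.

Now the height of the pass itself, one method after another. Keeping the structures of the saddle point and of the minima on both sides as B3LYP-D3(BJ)/def2-SVP gave them, the barrier in electronic energy above the minimum at the reactant end of the path in the gas phase is 17.4 kcal/mol at B3LYP-D3(BJ)/def2-SVP, 17.2 kcal/mol at B3LYP-D3(BJ)/def2-TZVP, 15.8 kcal/mol at PBE0-D3(BJ)/def2-SVP, 17.9 kcal/mol at ωB97X-D/def2-SVP and 18.1 kcal/mol at ωB97M-V/def2-TZVP. The blind forecast of 29.0 kcal/mol for the barrier in electronic energy above the minimum at the reactant end of the path at ωB97M-V/def2-TZVP//B3LYP-D3(BJ)/def2-SVP in the gas phase lies 10.9 kcal/mol over the calculated value.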